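`N[C:6](=O)[OH:9].CO[CH2:5]C`

Two bonds have to be made and two broken between the named atoms C5, C6, H5 and O9 in `N[C:6](=O)[OH:9].CO[CH2:5]C>>CO[CH:5](C)[C:6](N)=O.[OH2:9]`. A carbon-carbon bond forms, a hydrogen-oxygen bond forms, a carbon-hydrogen bond breaks and a carbon-oxygen bond breaks: this step and the other members of its class, steps that start from two molecules, taken from a public data set and computed anew, share this pattern of bonds. The sorting looks at the changing bonds and at which of them share an atom, at nothing beyond in the molecules; the members hold up to 10 non-hydrogen atoms. One molecule is carbamic acid. Its carbon C6 carries an amino group, a doubly bonded oxygen and the hydroxyl oxygen O9. The other molecule is ethyl methyl ether. Its reacting carbon C5 is the methylene carbon of the ethyl group: it bears a methyl group, the ether oxygen with its own methyl group, and two hydrogens, one of them H5. C5-H5 breaks on the ether and C6-O9 breaks on the acid. C5-C6 forms between the two molecules, and H5-O9 forms on the hydroxyl oxygen. At the saddle point, C5, H5, O9 and C6 form a ring of four atoms. The products are water, made up of O9, H5 and the hydrogen that O9 already bore, and a primary amide, in which C5 now bears the methoxy group, the methyl group, one hydrogen and the amide carbon C6, and C6 bears the amino group and the doubly bonded oxygen. Electronic energies in the gas phase, barriers from the separated molecules; both levels on geometries from B3LYP-D3(BJ)/def2-SVP. Between M06-2X/def2-TZVP and ωB97M-V/def2-TZVP this step's barrier moves by -1.3 kcal/mol: from 88.6 kcal/mol to 87.3 kcal/mol. Over 72 steps of the class, computed alike, that change has a median of -0.8 kcal/mol; its middle eight tenths run from -1.4 kcal/mol to -0.3 kcal/mol: this step lies inside that span. A next step of this class computed alike: its barrier at M06-2X/def2-TZVP plus the class's median, give or take 0.6 kcal/mol, is what to expect at ωB97M-V/def2-TZVP: it held in eight of ten or more of these steps. Left as it stands, this step's 88.6 kcal/mol at M06-2X/def2-TZVP lies 1.3 kcal/mol from its barrier at ωB97M-V/def2-TZVP; adding the median gives 87.8 kcal/mol and leaves 0.5 kcal/mol: within the allowance. This step is one of the 72 steps counted.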